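At the reactant end of the path, every bond is as drawn on the left of this scheme: `c1ccc(-[c:9]2[n:2][cH:10][cH:1][n:11][n:4]2)cc1.C/[CH:8]=[CH:7]/C=O>>C[C@H:8]1[C@@H:1]2[CH:10]=[N:2][C@@:9](c3ccccc3)([N:4]=[N:11]2)[C@@H:7]1C=O`. The step drawn here, read from left to right, is a Diels-Alder reaction of an azine with an alkene.

I read it the way I read any scheme, one molecule at a time. The azine is a six-membered ring that runs C9, N2, C10, C1, N11, N4 and closes back onto C9. Three of its six ring atoms are nitrogens: N4 and N11 sit side by side, and N2 stands alone between C9 and C10. C9 carries a phenyl ring and no hydrogen. C10 and C1 carry one hydrogen each. The other molecule is crotonaldehyde, with C7-C8 as its double bond. C7 bears the aldehyde group and one hydrogen, C8 bears a methyl group and one hydrogen, and those two groups stand trans across the double bond as drawn.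

The reacting ring atoms are C9 and C1, three bonds apart whichever way round the ring you count. Two bonds form: C9-C7 and C1-C8. The carbon with the phenyl ring thus gets the carbon with the aldehyde group as its new neighbour, and the carbon with the methyl group goes to C1, which carries a hydrogen. N2, C10, N4 and N11 take on no new partner.

The drawing shows the rest of the bookkeeping. C9-N4, C9-N2, N11-C1 and C10-C1 each drop to a single bond, and so does C7-C8. N4-N11 rises to a double bond, and N2-C10 rises to a double bond as well. The product keeps every atom of both molecules. It is a bridged cage with C9 and C1 as bridgeheads, joined by three bridges: C7-C8, N4-N11 and N2-C10. C1, C7, C8 and C9 are its four stereocentres.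

The shape at the saddle point is s-cis: the oxygen of the carbonyl group on C7 stands on the same side of its bond to C7 as the double bond C7-C8.

At B3LYP-D3(BJ)/def2-SVP in the gas phase: electronic energies, counted from the complex of the two partners; a bond's progress is the share made of its change in Wiberg bond order between the path's two ends. The step has a barrier of 25.1 kcal/mol and a reaction energy of +2.5 kcal/mol. The saddle point has C9-C7 at 2.32 Å (bond order 0.30) and C1-C8 at 1.94 Å (bond order 0.51). The 422 steps of its class, computed alike, have a median of 42% for how far the two forming bonds have come at the saddle point, and eight of ten lie between 39% and 45%; here it is 44% on the mean: this step lies at the upper edge of that span, within a point of its end. Cut in two at their median reaction energy, -5.7 kcal/mol, these steps part so: the more downhill half has its saddle points at a median of 41%, the other half at 44%: in this class the bonds have come less far at the saddle points of the more downhill steps; this step is of the less downhill half. Beside two other classes computed alike, from the most downhill on, each with its median reaction energy and the median of how far the bonds have come at its saddle points: a 1,3-dipolar cycloaddition of an azomethine ylide to an alkyne, 131 steps: -67.7 kcal/mol, 20%; a Diels-Alder reaction of a 2-pyrone with an alkyne, 375 steps: -32.2 kcal/mol, 33%; this step's class, 422 steps: -5.7 kcal/mol, 42%. Eight of ten or more of the steps of this step's class keep within 3 points of its median; allow for as much on a next step of the class; less far the more downhill that next step is. For steps of this kind the more reliable ωB97M-V/def2-TZVP puts the reaction energy about 6 kcal/mol lower than B3LYP-D3(BJ)/def2-SVP does, which would make it about -4 kcal/mol for this step. In electronic energy the step is therefore downhill, not uphill. At ωB97M-V/def2-TZVP the median reaction energy for this step's class would be about -12 kcal/mol in place of -5.7 kcal/mol.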